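"My notes give several barriers for one saddle point, so which number is the barrier of this step?"

Let us begin with the drawing, `CC[S@@:8](=O)[O:1][C:9](C)(C)[C:6]#[CH:3]>>CC[S@:8](=O)([CH:3]=[C:6]=[C:9](C)C)=[O:1]`. On the left, sulfur S8 carries an ethyl group, a doubly bonded oxygen and O1. O1 leads to C9, which carries two methyl groups and the alkyne carbon C6, and the chain ends at C3, which bears a hydrogen. Reading the two sides, C3-S8 forms and C9-O1 breaks. O1-S8 rises to a double bond, and C6-C9 rises to a double bond. C3-C6 is drawn triple on the left and double on the right. At the transition state the reacting atoms form a ring of five atoms.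

As drawn, from left to right, this step is a [2,3] rearrangement of a propargyl sulfinate to an allenyl sulfone.

So, to your question: what kind of energy is meant, and counted from where? At which level? How far does the number move when each of these choices changes?

Let us fix a reference. What follows is electronic energy at ωB97M-V/def2-TZVP on geometries from B3LYP-D3(BJ)/def2-SVP in the gas phase wherever nothing else is named, with each barrier counted from the reactant at its lowest located minimum. The calculation finds a barrier in electronic energy above the reactant at its lowest located minimum at ωB97M-V/def2-TZVP//B3LYP-D3(BJ)/def2-SVP in the gas phase that comes to 31.1 kcal/mol.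

Now walk through the kinds of energy. With zero-point energy included, the step has a barrier in electronic energy with zero-point energy above the reactant at its lowest located minimum at ωB97M-V/def2-TZVP//B3LYP-D3(BJ)/def2-SVP in the gas phase that comes to 29.9 kcal/mol. Next on the ladder stands a barrier in enthalpy above the reactant at its lowest located minimum at ωB97M-V/def2-TZVP//B3LYP-D3(BJ)/def2-SVP in the gas phase that comes to 29.7 kcal/mol.

For this saddle point, the harmonic treatment yields a barrier in free energy (harmonic, 1 atm) above the reactant at its lowest located minimum at ωB97M-V/def2-TZVP//B3LYP-D3(BJ)/def2-SVP in the gas phase that comes to 30.4 kcal/mol. Changing the standard state brings a barrier in free energy (harmonic, 1 M) above the reactant at its lowest located minimum at ωB97M-V/def2-TZVP//B3LYP-D3(BJ)/def2-SVP in the gas phase that comes to 30.4 kcal/mol. Treating the low modes separately brings a barrier in free energy (low modes after Grimme, 1 atm) above the reactant at its lowest located minimum at ωB97M-V/def2-TZVP//B3LYP-D3(BJ)/def2-SVP in the gas phase that comes to 30.2 kcal/mol. With the other standard state, that treatment has a barrier in free energy (low modes after Grimme, 1 M) above the reactant at its lowest located minimum at ωB97M-V/def2-TZVP//B3LYP-D3(BJ)/def2-SVP in the gas phase that comes to 30.2 kcal/mol.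

You can follow the shifts as well: going from electronic energy to electronic energy with zero-point energy at B3LYP-D3(BJ)/def2-SVP in the gas phase lowers the barrier, counted from the reactant at its lowest located minimum, by 1.2 kcal/mol. For the low modes, going from electronic energy to free energy (low modes after Grimme, 1 atm) at B3LYP-D3(BJ)/def2-SVP in the gas phase moves the barrier, counted from the reactant at its lowest located minimum, by 0.9 kcal/mol, which counts as about the same.

Now the kind of energy stays put and the level changes. Keeping the structures of the saddle point and of the minima on both sides as B3LYP-D3(BJ)/def2-SVP gave them, the barrier in electronic energy above the reactant at its lowest located minimum in the gas phase is 30.8 kcal/mol at B3LYP-D3(BJ)/def2-SVP, 24.0 kcal/mol at B3LYP-D3(BJ)/def2-TZVP, 24.7 kcal/mol at PBE0-D3(BJ)/def2-TZVP, 34.0 kcal/mol at ωB97X-D/6-311+G(d,p) and 31.1 kcal/mol at ωB97M-V/def2-TZVP.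

Each of these can also be read as a shift. To begin with, in electronic energy in the gas phase, the change from B3LYP-D3(BJ)/def2-SVP to B3LYP-D3(BJ)/def2-TZVP//B3LYP-D3(BJ)/def2-SVP lowers the barrier, counted from the reactant at its lowest located minimum, by 6.8 kcal/mol. Next, in electronic energy in the gas phase, the change from B3LYP-D3(BJ)/def2-SVP to PBE0-D3(BJ)/def2-TZVP//B3LYP-D3(BJ)/def2-SVP lowers the barrier, counted from the reactant at its lowest located minimum, by 6.1 kcal/mol. Finally, in electronic energy in the gas phase, the change from B3LYP-D3(BJ)/def2-SVP to ωB97X-D/6-311+G(d,p)//B3LYP-D3(BJ)/def2-SVP raises the barrier, counted from the reactant at its lowest located minimum, by 3.2 kcal/mol.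

And where does the step lead?

The step has a reaction energy in electronic energy between the minima at the two ends of the path at B3LYP-D3(BJ)/def2-SVP in the gas phase that comes to -1.5 kcal/mol.

The path shows a reaction energy in electronic energy between the minima at the two ends of the path at ωB97M-V/def2-TZVP//B3LYP-D3(BJ)/def2-SVP in the gas phase that comes to -13.5 kcal/mol.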